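Which bonds have to be made and broken in `C[C:8](=[CH2:2])[N-:7][N+:4]#[C:3]C>>C[C:8]1=[N:7][N:4]=[C:3](C)[CH2:2]1`, and how far does the barrier of this step move between two kinds of calculation?

The bond to be made is C3-C2, and none has to be broken outright. The step drawn here, read from left to right, is a 1,5-electrocyclisation of an N-vinyl nitrile imine.

Take the reactant along its open chain, which runs C2, C8, N7, N4, C3. C2 is a methylene end with two hydrogens, joined to C8 by a double bond. C8 carries a methyl group and has a single bond to N7. N7 bears the formal negative charge and N4 the formal positive charge, so the molecule as a whole is neutral. N4 is joined to C3 by a triple bond, and C3 carries another methyl group. C3 has two neighbours as drawn, N4 and its methyl carbon. The two ends of the chain are C2 and C3, so the new bond joins the two ends and the chain closes on itself.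

Three further bonds along the chain are drawn differently on the right. C8-C2 drops to a single bond. N7-C8 rises to a double bond. C3-N4 drops to a double bond.

The product `C[C:8]1=[N:7][N:4]=[C:3](C)[CH2:2]1` is a five-membered ring holding the two adjacent nitrogens, and both formal charges of the reactant are gone. Its new bond, C3-C2, gives C3 a third neighbour, and C2 is a ring methylene between C3 and C8, each of which still carries its methyl group.

Electronic energies in the gas phase, barriers from the reactant at its lowest located minimum; both levels on geometries from B3LYP-D3(BJ)/def2-SVP. Between M06-2X/def2-TZVP and ωB97M-V/def2-TZVP this step's barrier moves by -3.8 kcal/mol: from 18.4 kcal/mol to 14.6 kcal/mol. Over 52 steps of the class, computed alike, that change has a median of -4.8 kcal/mol; its middle eight tenths run from -5.1 kcal/mol to -3.7 kcal/mol: this step lies inside that span. A next step of this class computed alike: its barrier at M06-2X/def2-TZVP plus the class's median, give or take 1.1 kcal/mol, is what to expect at ωB97M-V/def2-TZVP: it held in eight of ten or more of these steps. For this step the sum is 13.6 kcal/mol and the barrier at ωB97M-V/def2-TZVP 14.6 kcal/mol: 1.0 kcal/mol apart, within the allowance; without the median added the miss is 3.8 kcal/mol; this step is one of the 52 steps counted.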